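Question: what does the step `[H]/[N:9]=[CH:6]/[N:4](N)[C:3]#N>>N#[C:3][NH:9]/[CH:6]=[N:4]/N` do to its atoms, and how high is its barrier? The steps of one class all share one pattern of changing bonds between the same elements; in this step a carbon-nitrogen bond forms, a carbon-nitrogen bond breaks, a carbon-nitrogen single bond becomes a double bond and a carbon-nitrogen double bond becomes a single bond; the members are steps that start from one molecule, taken from a public data set and computed anew. The sorting looks at the changing bonds and at which of them share an atom, at nothing beyond in the molecule; the members hold up to 9 non-hydrogen atoms.

N9-C3 forms. N4-C3 breaks. The reactant and the product are isomers, each with six non-hydrogen atoms: four nitrogens and two carbons, and neither carries a formal charge. In the reactant `[H]/[N:9]=[CH:6]/[N:4](N)[C:3]#N`, N4 is the branch point of an open chain: it bears three single bonds, to C6, to an amino group and to C3, the carbon of a cyano group. C6 carries one hydrogen and a double bond to N9, and N9 ends the chain with one hydrogen of its own. C3 is triple-bonded to its terminal nitrogen, which stands outside the reacting atoms. At the saddle point N9, C6, N4 and C3 form a ring of four atoms. N4-C6 rises to a double bond and C6-N9 drops to a single bond in the same step. In the product `N#[C:3][NH:9]/[CH:6]=[N:4]/N`, N9 bears one hydrogen and the cyano group, and N4 bears the amino group and the double bond to C6.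

In this class one molecule passes through the saddle point; its barriers here are measured from the minimum at the reactant end of the path, at B3LYP-D3(BJ)/def2-SVP, gas phase, on that level's own geometries and harmonic frequencies. A barrier with zero-point energy is the electronic barrier plus the change in the energy that vibrations retain at absolute zero. The electronic barrier of this step, 43.8 kcal/mol, becomes 42.4 kcal/mol with zero-point energy: the correction amounts to -1.4 kcal/mol. Over 76 counted steps of the class: a median correction of -2.2 kcal/mol, -3.1 kcal/mol to -1.5 kcal/mol for four in five; this step's correction lies over that range. On a further step of the class take 2.2 kcal/mol off the electronic barrier and keep a margin of 0.9 kcal/mol: that held in at least four of five counted steps. Applied here the rule yields 41.6 kcal/mol, the calculation 42.4 kcal/mol; that leaves 0.8 kcal/mol, which is inside the margin; the margin is the greater distance from the median to an end of the range, so a step past the end nearer the median may still fall inside it.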